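`CC[c:7]1o[cH:4][cH:8][cH:2]1.Fc1cc(F)cc([CH:6]=[O:9])c1`

Six atoms make up the ring in which the bonds change at the saddle point of this step, namely C7, C2, C8, C4, O9 and C6, and the step as drawn is `CC[c:7]1o[cH:4][cH:8][cH:2]1.Fc1cc(F)cc([CH:6]=[O:9])c1>>CC[C@@:7]12O[C@@H:4]([CH:8]=[CH:2]1)[O:9][C@H:6]2c1cc(F)cc(F)c1`. The step drawn here, read from left to right, is a hetero-Diels-Alder reaction of a diene with a heterodienophile.

Two molecules stand on the left. In `CC[c:7]1[cH:2][cH:8][cH:4]o1`, C7 carries the ethyl group and is bonded to the ring oxygen, which also holds C4, while C2 and C8 complete the five-membered ring between them. In `[O:9]=[CH:6]c1cc(F)cc(F)c1`, C6 is the aldehyde carbon, double-bonded to O9 and attached to the difluorophenyl ring. Two bonds form: C7-C6 and C4-O9. C6-O9 drops to a single bond, C7-C2 and C8-C4 each drop to a single bond, and C2-C8 rises to a double bond.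

The saddle point and the minima on both sides were optimised at B3LYP-D3(BJ)/def2-SVP, and every other level in this discussion is a single point on those structures. How high is the barrier at the geometry's own level? What does each single point give for the same step? And how far does each of those values lie from the first?

Energies are given in electronic energy at B3LYP-D3(BJ)/def2-SVP in the gas phase and a barrier is counted from the separated molecules, unless something else is named. For the level on which the structures rest, the step has a 21.5 kcal/mol barrier in electronic energy above the separated molecules at B3LYP-D3(BJ)/def2-SVP in the gas phase. A single point with another basis set gives a 25.0 kcal/mol barrier in electronic energy above the separated molecules at B3LYP-D3(BJ)/def2-TZVP//B3LYP-D3(BJ)/def2-SVP in the gas phase. The next single point brings a 29.8 kcal/mol barrier in electronic energy above the separated molecules at B3LYP/6-31G(d)//B3LYP-D3(BJ)/def2-SVP in the gas phase. Keeping that basis set, the third single point gives a 19.9 kcal/mol barrier in electronic energy above the separated molecules at M06-2X/6-31G(d)//B3LYP-D3(BJ)/def2-SVP in the gas phase. The fourth single point comes to a 21.8 kcal/mol barrier in electronic energy above the separated molecules at ωB97M-V/def2-TZVP//B3LYP-D3(BJ)/def2-SVP in the gas phase.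

Now the right-hand side of the drawn step, with the levels in the same order. The level of the structures themselves has a 6.7 kcal/mol reaction energy in electronic energy between the separate, relaxed molecules of the two sides at B3LYP-D3(BJ)/def2-SVP in the gas phase. The first single point gives an 11.1 kcal/mol reaction energy in electronic energy between the separate, relaxed molecules of the two sides at B3LYP-D3(BJ)/def2-TZVP//B3LYP-D3(BJ)/def2-SVP in the gas phase. The second brings a 14.7 kcal/mol reaction energy in electronic energy between the separate, relaxed molecules of the two sides at B3LYP/6-31G(d)//B3LYP-D3(BJ)/def2-SVP in the gas phase. The third gives a -0.9 kcal/mol reaction energy in electronic energy between the separate, relaxed molecules of the two sides at M06-2X/6-31G(d)//B3LYP-D3(BJ)/def2-SVP in the gas phase. The fourth comes to a 1.2 kcal/mol reaction energy in electronic energy between the separate, relaxed molecules of the two sides at ωB97M-V/def2-TZVP//B3LYP-D3(BJ)/def2-SVP in the gas phase.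

That leaves the distance of each single point from the barrier at the geometry's own level. For the first single point, with B3LYP-D3(BJ)/def2-SVP as the reference, B3LYP-D3(BJ)/def2-TZVP//B3LYP-D3(BJ)/def2-SVP gives a barrier, counted from the separated molecules, that is 3.5 kcal/mol higher, in electronic energy in the gas phase. For the second, with B3LYP-D3(BJ)/def2-SVP as the reference, B3LYP/6-31G(d)//B3LYP-D3(BJ)/def2-SVP gives a barrier, counted from the separated molecules, that is 8.3 kcal/mol higher, in electronic energy in the gas phase. For the third, with B3LYP-D3(BJ)/def2-SVP as the reference, M06-2X/6-31G(d)//B3LYP-D3(BJ)/def2-SVP gives a barrier, counted from the separated molecules, that is 1.6 kcal/mol lower, in electronic energy in the gas phase. And for the fourth, with B3LYP-D3(BJ)/def2-SVP as the reference, ωB97M-V/def2-TZVP//B3LYP-D3(BJ)/def2-SVP moves the barrier, counted from the separated molecules, by no more than 0.3 kcal/mol, in electronic energy in the gas phase: the two values count as about the same.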